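`CC[C:8](CC)=[O+:6][O-:2].[OH2:1]`

C8-O1 forms, O2-H1 forms and O1-H1 breaks, and the drawing carries every label but the hydrogen's: `CC[C:8](CC)=[O+:6][O-:2].[OH2:1]>>CC[C:8](CC)([O:6][OH:2])[OH:1]`. As drawn, from left to right, this step is an addition of the O-H bond of a single water or alcohol molecule across a carbonyl oxide, computed in the gas phase. The left side holds two separate molecules. One is the carbonyl oxide `CC[C:8](CC)=[O+:6][O-:2]`, in which C8 carries two ethyl groups and a double bond to O6. O6 bears a formal positive charge and is joined to the terminal oxygen O2, which bears a formal negative charge. The other molecule is water, `[OH2:1]`, with H1 bonded to its oxygen O1. The right side holds one molecule, `CC[C:8](CC)([O:6][OH:2])[OH:1]`, with a hydroxy group and a hydroperoxy group on the same carbon. C8-O1 is a new bond, joining the water oxygen to the carbon of the carbonyl oxide. O2-H1 is the other new bond, and it caps the terminal oxygen. O1-H1 is gone, and O1 is now the oxygen of the hydroxy group. C8-O6 drops to a single bond. O6 and O2 carry no formal charge on the product side, where they form the peroxide link. The geometries, the harmonic frequencies and the energies all come from one level, B3LYP-D3(BJ)/def2-SVP in the gas phase; both reaction energies are taken between the separate, relaxed molecules of the two sides, the reactant side's energy being taken off the product side's; the class is one in which two molecules become one; each species counts as an ideal gas at 1 atm, 298.15 K. The correction of this step is +15.2 kcal/mol: its reaction energy is -44.9 kcal/mol in electronic energy and -29.7 kcal/mol in free energy. +11.8 kcal/mol is the entropy term by itself: two freely moving molecules have become one, which trades translation and rotation for vibration; the rest of the correction, +3.4 kcal/mol, is zero-point energy and thermal enthalpy. Leaving the class aside and counting all 22,021 computed steps in which two molecules become one, none larger than 28 non-hydrogen atoms, the correction has a median of +18.1 kcal/mol, and four in five lie between +16.1 kcal/mol and +19.7 kcal/mol; a step of an unknown class can go by this: add 18.1 kcal/mol to its electronic reaction energy, give or take 2.0 kcal/mol. That margin comes from the classes counted, most of them cycloadditions, and does not hold for every class: many steps that join two molecules add only about 15 kcal/mol. +15.4 kcal/mol is the median correction of 95 counted steps of this one class; four in five of them lie from +13.6 kcal/mol to +16.6 kcal/mol; the step told here stands inside that range. The class's rule gives a further step's reaction energy in free energy as its electronic reaction energy plus 15.4 kcal/mol, give or take 1.8 kcal/mol, as far as that range reaches from the median; both margins are on the correction between the two kinds of energy, neither on the level's own error. On this step the coarser rule gives -26.8 kcal/mol against -29.7 kcal/mol computed: 2.9 kcal/mol apart, outside the coarser rule's margin of 2.0 kcal/mol. The class's rule on this step: -44.9 kcal/mol plus 15.4 kcal/mol gives -29.5 kcal/mol, 0.2 kcal/mol from the computed -29.7 kcal/mol, inside the class's margin of 1.8 kcal/mol; on this step the class's rule is the closer of the two.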